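`C=[C:1](C)[NH2:4].N[CH:3]=[CH2:5]`

The question is how far a second amino group on C3 moves the barrier of the exchange in which the nitrogen N4 passes from C1 to C3 while C1 and C5 bond. In both reactions `C=[C:1](C)[NH2:4]` brings C1, which carries N4, a methyl group and a methylene end. Its partner is `[CH2:5]=[CH:3]N` in the hydrogen member and `[CH2:5]=[C:3](N)N` in the amino member. In each partner C3 is doubly bonded to the methylene end C5. C3 bears one amino group and a hydrogen in the hydrogen member, and two amino groups in the amino member. The two reactions differ in that one group, and it sits directly on C3, an atom that gains a bond. In both, C1-C5 forms, N4-C3 forms and C1-N4 breaks, and C3-C5 drops to a single bond, with C1, C5, C3 and N4 as a ring of four atoms at the transition state.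

From these structures the forecaster reasoned that C5 would act as a nucleophile toward C1 and that C3 would have to tolerate positive charge. It expected a second amino group to make C5 a stronger nucleophile and to spread the charge on C3 over two nitrogens. The forecaster concluded that the amino member would have the lower barrier by a gap it estimated.

Energies are given in electronic energy at ωB97M-V/def2-TZVP//B3LYP-D3(BJ)/def2-SVP in the gas phase, unless something else is named, and a barrier is counted from the complex of the two partners. The blind forecast that the amino member would have the lower barrier holds: the barrier in electronic energy above the complex of the two partners at ωB97M-V/def2-TZVP//B3LYP-D3(BJ)/def2-SVP in the gas phase for the hydrogen member, 67.0 kcal/mol, is higher than that for the amino member, 64.3 kcal/mol. On the size of the gap, the blind forecast of 8.0 kcal/mol for the gap by which the amino member would lie below the other, both barriers taken in electronic energy above the complex of the two partners at ωB97M-V/def2-TZVP//B3LYP-D3(BJ)/def2-SVP in the gas phase, came out 5.3 kcal/mol too large. From one member to the other, the barrier in electronic energy above the complex of the two partners at ωB97M-V/def2-TZVP//B3LYP-D3(BJ)/def2-SVP in the gas phase of the amino member lies 2.7 kcal/mol below that of the hydrogen member.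

Now the transition states, one bond at a time. By bond order is meant the Wiberg bond order in the IAO basis, by charge the IAO charge, at B3LYP-D3(BJ)/def2-SVP. The varied group stands on C3, and the forming bond at that atom is N4-C3. Set against C1-C5, at the transition state of the hydrogen member, C1-C5 is further along than N4-C3, and at the transition state of the amino member, C1-C5 is further along than N4-C3. The bond that breaks is C1-N4. Here at the transition state of the hydrogen member, C1-N4 is less advanced than C1-C5, and at the transition state of the hydrogen member, C1-N4 is less advanced than N4-C3. At the transition state of the amino member, C1-C5 is further along than C1-N4.

Along the path, the transition state is central in both members. The two members are about the same in the mean share of their change in bond order that the three forming and breaking bonds have made and the charge on C1, all at the transition state. As for how evenly the bonds change, the synchronicity at the transition state of the hydrogen member, 0.71, is larger than that at the transition state of the amino member, 0.65. At the end of the path, the reaction energy in electronic energy between the minima at the two ends of the path at ωB97M-V/def2-TZVP//B3LYP-D3(BJ)/def2-SVP in the gas phase for the hydrogen member, -12.7 kcal/mol, is lower than that for the amino member, -6.3 kcal/mol.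

On the two carbons of the partner, the charge on C3 at the transition state of the amino member, 0.35 e, is more positive than that at the transition state of the hydrogen member, 0.08 e, and the charge on C5 at the transition state of the amino member, -0.26 e, is more positive than that at the transition state of the hydrogen member, -0.30 e. At the nitrogen that moves between C1 and C3, the charge on N4 at the transition state of the hydrogen member, -0.42 e, is more positive than that at the transition state of the amino member, -0.62 e.

Does the charge on N4 go along with the barrier here?

In this pair the lower barrier in electronic energy above the complex of the two partners at ωB97M-V/def2-TZVP//B3LYP-D3(BJ)/def2-SVP in the gas phase goes with the more negative charge on N4 at the transition state.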